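Which bonds change when `[CH2-][N+]#CC` meets `CC(C)=C[N+](=O)[O-]`, and how does that change run along the path?

Let us begin at the reactant end of the path, with the two molecules as drawn. With labels on the reacting atoms, the reaction is `C[C:1]#[N+:9][CH2-:6].C[C:2](C)=[CH:4][N+](=O)[O-]>>C[C:1]1=[N:9][CH2:6][C@@H:4]([N+](=O)[O-])[C:2]1(C)C`. Take the left-hand molecule, `C[C:1]#[N+:9][CH2-:6]`. Its chain of three atoms runs from C1 through N9 to C6. C1 carries a methyl group and is joined to N9 by a triple bond as drawn. N9 bears a formal positive charge, and C6 is a methylene end with a formal negative charge. Now the right-hand molecule, `C[C:2](C)=[CH:4][N+](=O)[O-]`. C2 carries two methyl groups and is joined to C4 by a double bond. C4 carries one hydrogen and the nitro group.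

The step drawn here, read from left to right, is a 1,3-dipolar cycloaddition of a nitrile ylide to an alkene.

Now read the right-hand side, `C[C:1]1=[N:9][CH2:6][C@@H:4]([N+](=O)[O-])[C:2]1(C)C`. Two bonds form: C1-C2 and C6-C4. C1 and C6 are the two ends of the chain, so each new bond joins an end of the chain to a carbon of the double bond. C2-C4 drops to a single bond, and C1-N9 drops to a double bond. The drawn product holds a ring of five atoms. As drawn, N9 and C6 carry no formal charge there, the nitro group stays on C4, and the two methyl groups stay on C2.

Here the level is B3LYP-D3(BJ)/def2-SVP in the gas phase, energies are told in electronic energy and a barrier is measured from the complex of the two partners, save where something else is named. Charges are IAO charges and bond orders are Wiberg bond orders in the IAO basis.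

Where on the way does the transition state lie? The transition state comes at 36% of the stretch of the path in which the bonds change. How high does the climb go? The calculation gives a barrier of 4.9 kcal/mol at B3LYP-D3(BJ)/def2-SVP in the gas phase, in electronic energy, above the complex of the two partners. Beside it stands a barrier of 6.9 kcal/mol at ωB97M-V/def2-TZVP//B3LYP-D3(BJ)/def2-SVP in the gas phase, in electronic energy, above the complex of the two partners. Which of the two forming bonds has come further at the transition state? C1-C2 is further along than C6-C4 at the transition state. How far have the two forming bonds come by then? The two forming bonds have made 21% of their change in bond order at the transition state, on average: by that measure (under 40% early, over 60% late) it is early; where it lies on the way, in per cent of the stretch, is another measure.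

Now look at C1 and C2, then at C6 and C4. 50% into the stretch of the path in which the bonds change, the electronic energy at B3LYP-D3(BJ)/def2-SVP in the gas phase stands at 2.8 kcal/mol above the complex of the two partners; C1-C2 is 2.07 Å long (bond order 0.48), C6-C4 is 2.58 Å long (0.26).

Do C1-C2 and C6-C4 change together or one after the other? Along the path C6-C4 lags behind C1-C2. C1-C2 is half changed at 50% of the stretch of the path in which the bonds change, and C6-C4 is half changed at 67% of that stretch. Along the path the bonds change in one stage.

Turn once more to the atom pairs C1, C2 and C6, C4. 100% into the stretch of the path in which the bonds change, the electronic energy at B3LYP-D3(BJ)/def2-SVP in the gas phase stands at 50.5 kcal/mol below the complex of the two partners; C1-C2 is 1.58 Å long (bond order 0.94), C6-C4 is 1.72 Å long (0.89).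

At 100% of that stretch the path is not yet at its end: the energy there lies 12.5 kcal/mol above the minimum at the product end of the path. The step as a whole has a reaction energy of -63.0 kcal/mol at B3LYP-D3(BJ)/def2-SVP in the gas phase, in electronic energy, between the minima at the two ends of the path. For steps of this kind the more reliable ωB97M-V/def2-TZVP puts the reaction energy about 8 kcal/mol lower than B3LYP-D3(BJ)/def2-SVP does, which would make it about -71 kcal/mol for this step.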